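Notes to self on this one. In `N[NH:8][CH:9]=O` N8 bears a hydrogen and a terminal amino group and is joined to C9, a formyl carbon with its own hydrogen and a carbon-oxygen double bond. In `N/[CH:3]=[CH:2]\O` the carbon-carbon double bond runs between C3, which bears an amino group and a hydrogen, and C2, which bears a hydroxyl group and a hydrogen. The whole step as drawn is `N[NH:8][CH:9]=O.N/[CH:3]=[CH:2]\O>>N[CH:3]([CH:9]=O)[CH:2](O)[NH:8]N`. Sorted by what happens to the bonds, this step stands with steps that start from two molecules, from a public data set, recomputed alike, in which likewise a carbon-carbon bond forms, a carbon-nitrogen bond forms, a carbon-nitrogen bond breaks and a carbon-carbon double bond becomes a single bond. Of a structure only the changing bonds, and which of them have an atom in common, decide on membership; 10 non-hydrogen atoms is the largest member's size. The link between the formyl group and the hydrazine unit is the one that goes: N8-C9 breaks. Each of its two ends then finds a carbon of the alkene. C9-C3 forms at the carbon that bears the amino group, and N8-C2 forms at the carbon that bears the hydroxyl group. In the same step C2-C3 drops to a single bond. At the saddle point the reacting atoms form a ring of four atoms, with C9, C3, C2 and N8 in that order around it. New in `N[NH:8][CH:2](O)[CH:3](N)[CH:9]=O`: C3 now bears the formyl group beside its amino group, and C2 now bears a nitrogen and an oxygen on one carbon. Gas phase, electronic energies, barriers from the separated molecules; the geometries come from B3LYP-D3(BJ)/def2-SVP. 30.4 kcal/mol at B3LYP-D3(BJ)/def2-SVP, 36.0 kcal/mol at ωB97M-V/def2-TZVP: this step's barrier moves by +5.6 kcal/mol between the two. Among the 217 steps of its class computed alike the median move is +3.7 kcal/mol; between +2.1 kcal/mol and +5.5 kcal/mol lie eight of ten: this step lies over the upper end of that span. For a next step of this class computed alike, add the class's median to its barrier at B3LYP-D3(BJ)/def2-SVP and allow 1.8 kcal/mol either way for the barrier at ωB97M-V/def2-TZVP: eight of ten or more of the counted steps lay inside. Taken as it is, this step's barrier at B3LYP-D3(BJ)/def2-SVP misses the one at ωB97M-V/def2-TZVP by 5.6 kcal/mol; the sum with the median, 34.1 kcal/mol, is 1.9 kcal/mol off, outside the allowance. This step is itself among the 217 steps counted.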